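`Fc1c(F)c(F)c(/[CH:6]=[S+:5]/[O-:1])c(F)c1F.CS[CH:8]=[CH2:9]>>CS[C@H:8]1[O:1][S:5][C@H:6](c2c(F)c(F)c(F)c(F)c2F)[CH2:9]1`

`Brc1ccc(/[CH:6]=[S+:5]/[O-:1])cc1.CS[CH:8]=[CH2:9]>>CS[C@H:8]1[O:1][S:5][C@H:6](c2ccc(Br)cc2)[CH2:9]1`

As drawn, from left to right, either reaction is a 1,3-dipolar cycloaddition of a sulfine (a thiocarbonyl oxide) to an alkene.

The one change between the two drawings is the aryl group on C6. The pentafluorophenyl member has a benzene ring with fluorine on all five open positions, two of them flanking the ring carbon joined to C6. The 4-bromophenyl member has a benzene ring with a single bromine, across the ring from that carbon, and hydrogen on the other four positions.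

Everything else is common to both. In each sulfine, C6 carries the aryl group and one hydrogen and is double-bonded to S5; S5 is drawn with a formal plus charge, and O1, bonded to S5, with a formal minus charge. The alkene partner is the same molecule in both reactions: C8 bears a methylthio group and one hydrogen, and C9 is a bare methylene end.

Two new bonds are made, the same ones in both reactions: C6-C9 forms and O1-C8 forms. In the same step, C6-S5 drops to a single bond and C9-C8 drops to a single bond. No two bonded atoms come apart. The changed group sits directly on C6, a reacting atom that gains a new bond.

Each product is a saturated five-membered ring running O1, S5, C6, C9, C8 and back to O1, with both formal charges gone. The aryl group stays on C6, next to S5, and the methylthio group stays on C8, next to O1.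

All barriers here are electronic energies in the gas phase; at 1.0 kcal/mol or less a gap counts as too close to call; both levels use one set of geometries, optimised at B3LYP-D3(BJ)/def2-SVP; the zero of both barriers is the separated molecules.

At M06-2X/def2-TZVP, the pentafluorophenyl member has a barrier of 12.5 kcal/mol and the 4-bromophenyl member one of 11.4 kcal/mol, a gap of 1.1 kcal/mol with the 4-bromophenyl member as the lower.

The pentafluorophenyl member's barrier stands at 12.9 kcal/mol and the 4-bromophenyl member's at 11.8 kcal/mol at ωB97M-V/def2-TZVP; between the two lies a gap of 1.1 kcal/mol, the 4-bromophenyl member being the lower.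

Going from M06-2X/def2-TZVP to ωB97M-V/def2-TZVP, the barrier of the pentafluorophenyl member moves by +0.4 kcal/mol, that of the 4-bromophenyl member by +0.4 kcal/mol; the gap, the 4-bromophenyl member's barrier less the pentafluorophenyl member's, stays at -1.1 kcal/mol: unchanged to the tenth.

Over 481 counted pairs, made of 378 reactions of this class, a barrier's move has a median size of 0.3 kcal/mol, a gap's move one of 0.2 kcal/mol, and eight of ten gaps move by no more than 0.4 kcal/mol; of the 337 pairs whose gap is called at M06-2X/def2-TZVP, the order at ωB97M-V/def2-TZVP is the same in 320, the reverse in none and too close to call in 17; this pair is one of those counted.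

If a further pair of this class is in question, the gap at M06-2X/def2-TZVP stands for the gap at ωB97M-V/def2-TZVP, give or take 0.4 kcal/mol in eight cases of ten; against a gap's 0.2 kcal/mol, a barrier's own median move is 0.3 kcal/mol: more, but not twice as much; how true either level is lies outside these numbers.

Worked on this pair: a move of 0.0 kcal/mol, within the allowance of 0.4 kcal/mol; the order of the two holds, with the 4-bromophenyl member the lower at M06-2X/def2-TZVP as at ωB97M-V/def2-TZVP.

How often such an estimate holds was counted on some computed cases of the class; for further cases it may hold less often.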